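The bonds that have to be made and broken stand in the labelled reaction `CCC[C:8]1=[CH:2][CH:6]=[CH:4][C@@H:5]1[B:3](C)C>>CCC[C@@:8]1([B:3](C)C)[CH:2]=[CH:6][CH:4]=[CH:5]1`: B3-C8 forms and B3-C5 breaks. The step drawn here, read from left to right, is a [1,5]-sigmatropic shift of a boryl group around a cyclopentadiene ring.

What is the reactant? It is a substituted cyclopentadiene whose five ring carbons are C2, C4, C5, C6 and C8. C5 is the one saturated ring carbon. It bears a hydrogen and the boryl group, and it is drawn with a defined configuration. C8 is its neighbour in the ring and bears a propyl chain and no hydrogen. C2, C6 and C4 each bear one hydrogen.

What is the boryl group? B3 carries two methyl groups and its bond to C5, three bonds in all, and the drawing puts no formal charge on it. C5 and C8, the two carbons that B3 is bonded to in the two structures, are directly joined to each other.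

Which ring bonds change as well? C8-C2 and C6-C4 are the double bonds of the reactant, and each drops to a single bond. C5-C4 and C2-C6 are single bonds in the reactant, and each rises to a double bond.

Does anything else take part? The two methyl groups stay on B3, the propyl chain stays on C8, and every hydrogen stays on its carbon, so reactant and product are isomers.

What is new in the product? Its saturated ring carbon is C8, which now bears both the propyl chain and the boryl group. C5 now bears a hydrogen as its one substituent.

Counted from the reactant at its lowest located minimum; in this class one molecule passes through the saddle point; all at B3LYP-D3(BJ)/def2-SVP, geometries and harmonic frequencies too, as an ideal gas at 298.15 K and 1 atm. Added here are the changes in zero-point energy and thermal enthalpy and the entropy term, which is minus the temperature times the change in entropy. In electronic energy 7.4 kcal/mol, in free energy 9.0 kcal/mol: this reaction's correction comes to +1.6 kcal/mol. The entropy term alone comes to +2.1 kcal/mol: a single molecule keeps its translation and nearly all its rotation on the way to the saddle point. Four in five of 46 counted reactions of the class show a correction from +0.3 kcal/mol to +1.2 kcal/mol, median +0.8 kcal/mol; here it lies over that range. A margin of 0.5 kcal/mol around the electronic barrier plus 0.8 kcal/mol took in at least four in five of these reactions: keep it for a further reaction. For this reaction the sum is 8.2 kcal/mol, the computed barrier 9.0 kcal/mol: a gap of 0.8 kcal/mol, outside the margin.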